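Which bonds change in the step `C[C:8](C)(N/[CH:5]=[CH:3]\N)[CH:2]=O>>C[C:8]1(C)N[C@@H:5]1[C@H:3](N)[CH:2]=O`, and what sits at the reacting atoms? The ring of atoms in which the bonds change at the saddle point has four members: C8, C5, C3 and C2. The class of this step gathers steps that start from one molecule, drawn from a public data set and recomputed at one level, in each of which, as here, two carbon-carbon bonds form, a carbon-carbon bond breaks and a carbon-carbon double bond becomes a single bond. In the steps of one class the same bonds change and the same ones share an atom; the members have at most 10 non-hydrogen atoms. The reactant `C[C:8](C)([CH:2]=O)N/[CH:5]=[CH:3]\N` is one open-chain molecule. C8 is a quaternary carbon: it bears two methyl groups, the aldehyde carbon C2 and a secondary amine nitrogen. That nitrogen carries one hydrogen and links C8 to C5, one end of the carbon-carbon double bond C5-C3. C5 bears one hydrogen. C3, the other end, bears one hydrogen and a primary amino group. C2 carries the aldehyde oxygen and one hydrogen. In the step, C8-C2 breaks and C2-C3 forms, which gives the aldehyde carbon C3 as its new partner in place of C8. C8-C5 forms, and C5-C3 drops to a single bond. New in the product `C[C:8]1(C)N[C@@H:5]1[C@H:3](N)[CH:2]=O` is a three-membered ring of C8, C5 and the nitrogen. C3 now bears the aldehyde group, the amino group and one hydrogen, and C5 and C3 are both stereocentres as drawn. B3LYP-D3(BJ)/def2-SVP, gas phase, for energies, geometries and harmonic frequencies alike; in this class one molecule passes through the saddle point, and both barriers count from the minimum at the reactant end of the path. Vibrations keep half a quantum each even at absolute zero: the zero-point energy; its change on the way to the saddle point goes into the barrier. With zero-point energy the barrier of this step reads 73.5 kcal/mol, in electronic energy 74.6 kcal/mol: they differ by the correction, -1.1 kcal/mol. Counted over 257 of the class's steps, the correction has a median of -2.0 kcal/mol; the middle four fifths reach from -3.1 kcal/mol to -1.3 kcal/mol; the step told here lies over that range. An estimate for a further step of the class: its electronic barrier with 2.0 kcal/mol taken off, give or take 1.1 kcal/mol; at least four counted steps in five bear that out. Checked on this step itself: 72.6 kcal/mol from the rule, 73.5 kcal/mol from the calculation, a distance of 0.9 kcal/mol, inside the margin; the margin is the greater distance from the median to an end of the range, so a step past the end nearer the median may still fall inside it.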